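Draw the two lactones, `O=[C:5]1[CH2:3][CH:1]=[CH:2][C@H:7](C2CCCC2)[O:9]1` and `COC(=O)c1ccc([C@H:7]2[CH:2]=[CH:1][CH2:3][C:5](=O)[O:9]2)cc1`, and the same six-membered ring appears in both, with one ring double bond. C5 is the ring carbonyl carbon, C3 the methylene next to it, C1 and C2 the alkene carbons, and O9 the ring oxygen. The one difference sits on C7, the ring carbon between C2 and O9: a cyclopentyl ring in one member, a 4-(methoxycarbonyl)phenyl ring in the other. That group stands directly on a reacting atom. C3-C5 and C7-O9 break, and C5 leaves with O9 as carbon dioxide. C5-O9, C3-C1 and C2-C7 each rise to a double bond, and C1-C2 drops to a single bond, which leaves a diene with the varied group on its C7 end.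

From the structures one would expect C7 to flatten as its bond to O9 stretches. The forecaster reasoned that the phenyl ring should line up with the new p orbital on C7. It expected that overlap to be absent in the reactant. The para ester group was thought to trim that benefit a little without removing it. The forecaster judged that the cyclopentyl ring would offer nothing comparable. The forecaster concluded that the 4-(methoxycarbonyl)phenyl member would have the lower barrier, and it guessed a size for the gap.

Unless something else is named, an energy here is an electronic energy at ωB97M-V/def2-TZVP on geometries from B3LYP-D3(BJ)/def2-SVP in the gas phase, and a barrier is counted from the reactant at its lowest located minimum. The blind forecast that the 4-(methoxycarbonyl)phenyl member would have the lower barrier holds: the barrier in electronic energy above the reactant at its lowest located minimum at ωB97M-V/def2-TZVP//B3LYP-D3(BJ)/def2-SVP in the gas phase for the cyclopentyl member, 49.7 kcal/mol, is higher than that for the 4-(methoxycarbonyl)phenyl member, 45.5 kcal/mol. On the size of the gap, the blind forecast of 2.5 kcal/mol for the gap by which the 4-(methoxycarbonyl)phenyl member would lie below the other, both barriers taken in electronic energy above the reactant at its lowest located minimum at ωB97M-V/def2-TZVP//B3LYP-D3(BJ)/def2-SVP in the gas phase, came out 1.7 kcal/mol too small, which counts as a hit. Set side by side, the barrier in electronic energy above the reactant at its lowest located minimum at ωB97M-V/def2-TZVP//B3LYP-D3(BJ)/def2-SVP in the gas phase of the 4-(methoxycarbonyl)phenyl member lies 4.2 kcal/mol below that of the cyclopentyl member.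

Now the transition states, each read bond by bond. By bond order is meant the Wiberg bond order in the IAO basis, by charge the IAO charge, at B3LYP-D3(BJ)/def2-SVP. The group stands on C7. The bond to ask about next is C7-O9, then C3-C5. At the transition state of the cyclopentyl member, C7-O9 is further along than C3-C5, and at the transition state of the 4-(methoxycarbonyl)phenyl member, C3-C5 is less advanced than C7-O9. Along the path, the transition state is central in both members. On the carbon that carries the group, the charge on C7 at the transition state of the 4-(methoxycarbonyl)phenyl member, 0.04 e, is more negative than that at the transition state of the cyclopentyl member, 0.07 e. For the remaining atoms and bonds, the two members are about the same in the mean share of their change in bond order that the two breaking bonds have made, the charge on C3, the charge on O9, the charge on C5 and the synchronicity, all at the transition state. Where the step ends, the reaction energy in electronic energy between the separate, relaxed molecules of the two sides at ωB97M-V/def2-TZVP//B3LYP-D3(BJ)/def2-SVP in the gas phase for the 4-(methoxycarbonyl)phenyl member, 0.4 kcal/mol, is lower than that for the cyclopentyl member, 4.9 kcal/mol. Taken with the method behind the geometries, the barrier in electronic energy above the reactant at its lowest located minimum at B3LYP-D3(BJ)/def2-SVP in the gas phase for the 4-(methoxycarbonyl)phenyl member, 37.5 kcal/mol, is lower than that for the cyclopentyl member, 43.4 kcal/mol.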